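`Br[C:1]#[N+:6][O-:9].CCOC(=O)[C:4]#[CH:2]`

I look at the reacting atoms first. C1 carries bromine and has a triple bond to N6. N6 carries O9, with a formal plus on N6 and a formal minus on O9. In the other molecule, C4 and C2 share a triple bond. The ester group sits on C4, and C2 carries a hydrogen.

I write the step down: `Br[C:1]#[N+:6][O-:9].CCOC(=O)[C:4]#[CH:2]>>CCOC(=O)[c:4]1[c:1](Br)[n:6][o:9][cH:2]1`.

The step drawn here, read from left to right, is a 1,3-dipolar cycloaddition of a nitrile oxide to an alkyne.

I see two new bonds, C1-C4 and O9-C2. They close a ring of five atoms: C1, C4, C2, O9 and N6.

How high is the climb? The forecaster reasoned that the ester would make the alkyne a good partner. It thought the bromine on C1 would lower the orbitals of the dipole somewhat. It reasoned that C1 would pay slightly for reaching C4 beside the ester.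

Now the far end. The forecaster reasoned that two pi bonds would be traded for two sigma bonds. It thought the dipole started high in energy, so the step should run strongly downhill.

I commit to my terms.

The setting, unless another is named: electronic energy, ωB97M-V/def2-TZVP//B3LYP-D3(BJ)/def2-SVP, the gas phase, with a barrier measured from the separated molecules.

For the saddle point, the calculation finds a barrier of 9.3 kcal/mol at ωB97M-V/def2-TZVP//B3LYP-D3(BJ)/def2-SVP in the gas phase, in electronic energy, above the separated molecules. On this climb, the blind forecast of 14.5 kcal/mol for the barrier in electronic energy above the separated molecules at ωB97M-V/def2-TZVP//B3LYP-D3(BJ)/def2-SVP in the gas phase came out 5.2 kcal/mol too high.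

I add zero-point energy and get a barrier of 9.8 kcal/mol at ωB97M-V/def2-TZVP//B3LYP-D3(BJ)/def2-SVP in the gas phase, in electronic energy with zero-point energy, above the separated molecules. Enthalpy comes next, with a barrier of 9.2 kcal/mol at ωB97M-V/def2-TZVP//B3LYP-D3(BJ)/def2-SVP in the gas phase, in enthalpy, above the separated molecules. Free energy brings a barrier of 21.4 kcal/mol at ωB97M-V/def2-TZVP//B3LYP-D3(BJ)/def2-SVP in the gas phase, in free energy (harmonic, 1 atm), above the separated molecules.

Soft vibrations need a decision. Grimme's treatment places each vibration's entropy between that of a harmonic oscillator and that of a free rotor, the softer the vibration the closer to the rotor, while zero-point energy and enthalpy stay harmonic. With it I get a barrier of 21.9 kcal/mol at ωB97M-V/def2-TZVP//B3LYP-D3(BJ)/def2-SVP in the gas phase, in free energy (low modes after Grimme, 1 atm), above the separated molecules.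

The standard state is my next choice. The harmonic treatment gives a barrier of 19.5 kcal/mol at ωB97M-V/def2-TZVP//B3LYP-D3(BJ)/def2-SVP in the gas phase, in free energy (harmonic, 1 M), above the separated molecules. Grimme's treatment gives a barrier of 20.0 kcal/mol at ωB97M-V/def2-TZVP//B3LYP-D3(BJ)/def2-SVP in the gas phase, in free energy (low modes after Grimme, 1 M), above the separated molecules.

Now the zero of the count. The two molecules can also start from their complex. From that start I get a barrier of 13.3 kcal/mol at ωB97M-V/def2-TZVP//B3LYP-D3(BJ)/def2-SVP in the gas phase, in electronic energy, above the complex of the two partners. Free energy from the same start gives a barrier of 16.1 kcal/mol at ωB97M-V/def2-TZVP//B3LYP-D3(BJ)/def2-SVP in the gas phase, in free energy (harmonic, 1 M), above the complex of the two partners.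

Where does the step lead? On the energy released, the blind forecast of -68.0 kcal/mol for the reaction energy in electronic energy between the separate, relaxed molecules of the two sides at ωB97M-V/def2-TZVP//B3LYP-D3(BJ)/def2-SVP in the gas phase came out 28.1 kcal/mol too high.

The separated molecules show a -96.1 kcal/mol reaction energy at ωB97M-V/def2-TZVP//B3LYP-D3(BJ)/def2-SVP in the gas phase, in electronic energy, between the separate, relaxed molecules of the two sides.

The path shows a -92.1 kcal/mol reaction energy at ωB97M-V/def2-TZVP//B3LYP-D3(BJ)/def2-SVP in the gas phase, in electronic energy, between the minima at the two ends of the path.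

I also note a -86.5 kcal/mol reaction energy at B3LYP-D3(BJ)/def2-SVP in the gas phase, in electronic energy, between the minima at the two ends of the path.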